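Both sides of this step keep the pyrazole ring with its phenyl, methyl and chlorophenoxy groups, and ruthenium keeps its ligands and its other hydride, as this pairing of a pyrazole aldehyde with a ruthenium dihydride lays out: `Cc1nn(-c2ccccc2)c(Oc2cccc(Cl)c2)c1[CH:1]=[O:3].[RuH2:6]<-1<-2(<-[C-]#[O+])<-[P](CC[NH:5]1CC[P]2(C(C)C)C(C)C)(C(C)C)C(C)C>>Cc1nn(-c2ccccc2)c(Oc2cccc(Cl)c2)c1[CH2:1][O-:3].[RuH+:6]<-1<-2(<-[C-]#[O+])<-[P](CC[NH:5]1CC[P]2(C(C)C)C(C)C)(C(C)C)C(C)C`. The drawing shows a hydride transfer from ruthenium to a carbonyl carbon, which gives an ion pair. An arrow in the drawing is a bond whose two electrons come from the ligand. Both geometries and energies come from OrbMol v2 (a neural network potential). At the start Ru6 carries carbon monoxide and an amine pincer with two diisopropylphosphino arms. At the start the two drawn molecules make up a single complex. This is one step of the cycle, from a complex taken as already formed. As drawn, C1-H6 forms while Ru6-H6 breaks.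

The forecaster had the drawing, the kind of step, the method and a note on the starting form, but no number. The forecaster judged H6 loosely held and strongly nucleophilic, as the hydrides on opposite sides of ruthenium push against each other, and it reasoned that the electron-rich phosphine arms more than made up for what the carbon monoxide withdrew. It took C1 for a fairly weak electrophile, as the electron-rich ring and the aryloxy oxygen beside the carbonyl donate into it, with the aryl chloride adding only a slight pull. It expected H5 to hold O3 by a hydrogen bond from the outset and to hold it ever harder as negative charge built there, which in its view paid for most of the cost of separating charge, even in the gas phase. On those grounds it expected a modest barrier. It pictured the end as an open-sited cation paired with an alkoxide, held by a strong hydrogen bond and electrostatic attraction, and reasoned that the lost conjugation of the carbonyl still left the pair a little uphill of the start. Judging the step mildly endothermic, the forecaster placed the saddle somewhat late, with C1-H6 still long and Ru6-H6 stretched only slightly past its resting length.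

The step ends at an ion pair, in which O3 is held by H5 on N5. The drawing omits it, but at the end H6 is still held by Ru6 as well. Now the energies. OrbMol v2 was fitted to ωB97M-V/def2-TZVPD, and a small network trained at that level on similar steps corrected its electronic energies. Electronic energies include no zero-point energy, while a hydrogen moves in this step. Numbers mean gas-phase electronic energy, counted from the first minimum. The path makes a climb of 6.2 kcal/mol to the saddle point. A single arrangement and conformer of the partners was followed, and a lower one may exist. The guess for the barrier, 10.0 kcal/mol, came out 3.8 kcal/mol too high. The second minimum sits 3.9 kcal/mol above the first, which leaves an activation barrier of 2.3 kcal/mol for the way back. The guess for the end minus the start, 4.0 kcal/mol, turned out 0.1 kcal/mol too high. In one direction, forward or back, the barrier is near the method's error.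

Take the moving hydride first, the atom shared between the metal and the aldehyde carbon. C1-H6 is 1.59 Å at the top, and at the top Ru6-H6 is 1.77 Å. On C1-H6 at the saddle point the forecaster offered 1.70 Å, which is 0.11 Å too long, and the forecast of 1.84 Å for Ru6-H6 at the transition state came out 0.07 Å too long. Now the amine proton, the helper in that forecast. O3···H5 is 1.76 Å at the top, and at the top N5-H5 stands at 1.04 Å. The angle N5-H5-O3 is 159° at the top. The remaining frame of the step reads as follows. O3-C1 is 1.26 Å at the top, and Ru6-N5 is 2.18 Å at the top. At the top the angle Ru6-H6-C1 comes to 144°. Bond lengths at the start and the end are left out, as too few were checked.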